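Exam question: state where the transition state of the step below lies, how high its barrier is and how far the bond changes have come there.

At the reactant end of the path stands the nitrile imine `CC(C)=C[N-][N+]#Cc1cccnc1`. The step as drawn, with labels on the reacting atoms, is `C/[C:8]([CH3:3])=[CH:6]/[N-:5][N+:10]#[C:4]c1cccnc1>>C[C:8](=[CH2:3])/[CH:6]=[N:5]\[N:10]=[CH:4]\c1cccnc1`. As drawn, from left to right, this step is a [1,6] shift of hydrogen from a methyl group, cis to the dipole on the far carbon of the vinyl group, to the nitrile carbon of an N-vinyl nitrile imine, giving an azine. This shift is one of two rival steps of this nitrile imine, and this record does not show it to beat the other, ring closure to a 4H-pyrazole. By bond order is meant the Wiberg bond order in the IAO basis.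

Read the reactant end atom by atom. C8 carries two methyl groups, and one of them is C3, which holds H3. C8 is joined by a double bond to C6, and C6 is bonded to N5. N5 bears the negative formal charge and is bonded to N10, which bears the positive one. N10 is joined by a triple bond to C4, and C4 carries the pyridine ring. C4 holds no hydrogen in this drawing.

On the product side the former H3 sits on C4, and C3 is a methylene end. H3-C4 forms and H3-C3 breaks in the same step. C3-C8 rises to a double bond, and C6-N5 rises to a double bond. C8-C6 drops to a single bond. N10-C4 is drawn as a triple bond on the reactant side and as a double bond on the product side. N5 and N10 carry no formal charge in the azine. The pyridine ring stands on C4 on both sides, and the second methyl group on C8 is drawn alike on both sides.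

Here the level is B3LYP-D3(BJ)/def2-SVP in the gas phase, energies are told in electronic energy and a barrier is measured from the minimum at the reactant end of the path, save where something else is named. The atoms to watch along the path are H3, C3 and C4. In the calculation, the point at 50% of the stretch of the path in which the bonds change has an electronic energy at B3LYP-D3(BJ)/def2-SVP in the gas phase of 21.2 kcal/mol above the minimum at the reactant end of the path, with 1.42 Å for H3-C4 (bond order 0.37), 1.30 Å for H3-C3 (0.55).

Where does the transition state lie? The transition state is reached at 52% of the stretch of the path in which the bonds change. How high does the path stand there? The climb comes out as a 21.4 kcal/mol barrier at B3LYP-D3(BJ)/def2-SVP in the gas phase, in electronic energy, above the minimum at the reactant end of the path. Beside it stands a 21.7 kcal/mol barrier at ωB97M-V/def2-TZVP//B3LYP-D3(BJ)/def2-SVP in the gas phase, in electronic energy, above the minimum at the reactant end of the path. How far have the bond changes come at that point? Judged by how far the bond changes have come at the transition state, 47% on average (under 40% early, over 60% late), the transition state is central; the per cent of the stretch says where it lies on the way, which is another measure.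

H3 remains the atom to watch, between C3 and C4. The point at 75% of the stretch of the path in which the bonds change has an electronic energy at B3LYP-D3(BJ)/def2-SVP in the gas phase of 12.2 kcal/mol above the minimum at the reactant end of the path, with 1.12 Å for H3-C4 (bond order 0.79), 1.74 Å for H3-C3 (0.12). The path goes on beyond the point at 75% of that stretch: the energy there is still 35.7 kcal/mol above the minimum at the product end of the path. For the whole step the calculation gives a -23.5 kcal/mol reaction energy at B3LYP-D3(BJ)/def2-SVP in the gas phase, in electronic energy, between the minima at the two ends of the path.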